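The bonds that have to be made and broken carry their atom labels in this reaction: `O=[C:4](O)[NH2:6].N[N:3]=[C:7]=O>>N[N:3]([C:7](=O)[NH2:6])[C:4](=O)O`. What changes in this step is this: two carbon-nitrogen bonds form, a carbon-nitrogen bond breaks and a carbon-nitrogen double bond becomes a single bond; the class of this step holds steps that start from two molecules, taken from a public data set and computed anew, that share one pattern of such changes with it. For the class it counts which bonds change and which of them share an atom, nothing else in the molecules; no member has more than 10 non-hydrogen atoms.

What are you looking at on the left of the arrow? One molecule is carbamic acid. Its carbon, C4, bears a doubly bonded oxygen, a hydroxyl group and the nitrogen N6, and N6 carries two hydrogens. The other molecule is amino isocyanate. Its nitrogen N3 bears an amino group and is joined to C7 by a double bond, and C7 has a doubly bonded oxygen as well. Neither molecule carries a formal charge as drawn.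

Which atoms have to pair up? N6 of the acid meets C7 of the isocyanate, and N6-C7 forms. C4 of the acid meets N3, and C4-N3 forms. What has to give way? C4-N6 breaks, and N3-C7 drops to a single bond. Where do you find the reacting atoms at the saddle point? N3, C4, N6 and C7 form a ring of four atoms there.

What is new in the product? It is one molecule, and its new bonds are N6-C7 and C4-N3. N3 now bears the amino group, C4 and C7. C7 bears N3, N6 and its oxygen, while C4 bears N3 and its two oxygens.

In this class two molecules meet at the saddle point; level, geometries and harmonic frequencies: B3LYP-D3(BJ)/def2-SVP; ideal gases, 298.15 K, 1 atm each; barriers count from the separated molecules. A Gibbs free energy of activation adds to the electronic barrier the changes in zero-point energy, thermal enthalpy and, times minus the temperature, entropy. In electronic energy the barrier is 26.2 kcal/mol, in free energy 41.4 kcal/mol: this step's correction comes to +15.2 kcal/mol. Two molecules become one unit at the saddle point, so free motion turns into vibration: the entropy term alone comes to +14.6 kcal/mol. Among 102 steps of this class the correction runs from +12.0 kcal/mol to +15.1 kcal/mol in four cases of five, with +13.9 kcal/mol as its median; the step told here lies over that range. An estimate for a further step of the class: its electronic barrier and 13.9 kcal/mol on top, give or take 1.9 kcal/mol; at least four counted steps in five bear that out. 26.2 kcal/mol plus 13.9 kcal/mol makes 40.1 kcal/mol; computed: 41.4 kcal/mol; the gap, 1.3 kcal/mol, lies inside the margin; the margin is the longer of that range's two sides from the median, so a step beyond the end nearer the median can still lie inside it.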